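`C/[C:8]([CH-:5][N+:4]#[C:3]c1ccc(Cl)cc1)=[N:7]\C1CC1`

Let me start with what both reactions share. The open chain is the same in each. C8 carries a methyl group and is double-bonded to N7. N7 carries a cyclopropyl ring. C5 stands between C8 and N4 and is drawn with a formal negative charge. N4 is drawn with a formal positive charge and is triple-bonded to C3.

I write out one case in full: `C/[C:8]([CH-:5][N+:4]#[C:3]c1ccc(Cl)cc1)=[N:7]\C1CC1>>C[c:8]1[cH:5][n:4][c:3](-c2ccc(Cl)cc2)[n:7]1C1CC1`. The new bond as drawn is C3-N7, and it closes a ring. C8-N7 drops to a single bond, C3-N4 drops to a double bond and C5-C8 rises to a double bond. Now the other case: `C/[C:8]([CH-:5][N+:4]#[C:3]C1OCCO1)=[N:7]\C1CC1>>C[c:8]1[cH:5][n:4][c:3](C2OCCO2)[n:7]1C1CC1`. I lay the two drawings side by side. The group on C3 is 4-chlorophenyl in one and 1,3-dioxolan-2-yl in the other. Nothing else differs. C3 gains a bond in this step, so the change sits directly on a reacting atom.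

That leaves me three questions. What happens to the barrier? What charge sits on each end of the new bond at the transition state? Where does each step end?

I fix my terms for the energies: here the level is ωB97M-V/def2-TZVP//B3LYP-D3(BJ)/def2-SVP in the gas phase, energies are told in electronic energy and a barrier is measured from the reactant at its lowest located minimum, save where something else is named. Now the barrier. In the calculation, going from the 1,3-dioxolan-2-yl member to the 4-chlorophenyl member lowers the barrier in electronic energy above the reactant at its lowest located minimum at ωB97M-V/def2-TZVP//B3LYP-D3(BJ)/def2-SVP in the gas phase by 3.2 kcal/mol, from 4.7 kcal/mol to 1.5 kcal/mol.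

Next I look at each transition state, and I fix my terms for the atoms: by bond order is meant the Wiberg bond order in the IAO basis, by charge the IAO charge, at B3LYP-D3(BJ)/def2-SVP. On the place of the saddle point along the path, the transition state is early in both members.

The changed group sits on C3. I take that end of the forming bond now. The calculation finds that the charge on C3 at the transition state of the 1,3-dioxolan-2-yl member, 0.01 e, is more negative than that at the transition state of the 4-chlorophenyl member, 0.04 e.

The other end is N7, the atom with the cyclopropyl ring. I check it the same way. At this end, the charge on N7 at the transition state of the 1,3-dioxolan-2-yl member, -0.30 e, and that at the transition state of the 4-chlorophenyl member, -0.31 e, are about the same.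

Now the end of the path. One product is `Cc1cnc(-c2ccc(Cl)cc2)n1C1CC1` and the other is `Cc1cnc(C2OCCO2)n1C1CC1`. I compare the energy of the whole step. Computed for the pair, the reaction energy in electronic energy between the reactant and the product, each at its lowest located minimum at ωB97M-V/def2-TZVP//B3LYP-D3(BJ)/def2-SVP in the gas phase for the 1,3-dioxolan-2-yl member, -65.3 kcal/mol, and that for the 4-chlorophenyl member, -64.9 kcal/mol, are about the same.

One more look at the barriers, now at the level that made the geometries. For this pair, the barrier in electronic energy above the reactant at its lowest located minimum at B3LYP-D3(BJ)/def2-SVP in the gas phase for the 4-chlorophenyl member, 1.8 kcal/mol, is lower than that for the 1,3-dioxolan-2-yl member, 4.4 kcal/mol.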